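`[c:3]1(-[c:5]2[n:2]([CH2:1]CCC)c(n[n:6]2)SC)[c:4]2c(C(=O)CCC2)c([s:7]1)SC`
`[n:14]1([c:8](-[c:13]2[cH:10]ccc3cccn[c:9]23)[n:15]nn1)[CH2:11]c1ccccc1`
`[c:20]1(-[c:18]2[c:21]3nc[nH]c3nc[n:19]2)[n:17](c(n[c:22]1-[c:23]1ccc(cc1)F)-c1ccccc1)[CH2:16]OC`

A triazole ring joined by the single bond C5-C3 to a thiophene ring, itself fused to a cyclohexanone ring, makes up `[c:3]1(-[c:5]2[n:2]([CH2:1]CCC)c(n[n:6]2)SC)[c:4]2c(C(=O)CCC2)c([s:7]1)SC`, case A. A butyl chain runs from N2, and a methylthio group sits on the triazole carbon bonded to N2. A second methylthio group sits on the thiophene carbon bonded to S7, and the carbonyl carbon of the fused ring is bonded directly to the thiophene.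

A tetrazole ring carries a quinoline through the single bond C8-C13 in `[n:14]1([c:8](-[c:13]2[cH:10]ccc3cccn[c:9]23)[n:15]nn1)[CH2:11]c1ccccc1`, case B. A benzyl group stands on N14, and the quinoline nitrogen is bonded to C9, on the ring that does not hold the axis.

An imidazole ring joined by the single bond C20-C18 to the pyrimidine part of a purine forms `[c:20]1(-[c:18]2[c:21]3nc[nH]c3nc[n:19]2)[n:17](c(n[c:22]1-[c:23]1ccc(cc1)F)-c1ccccc1)[CH2:16]OC`, case C. A methoxymethyl group stands on N17, and a phenyl ring occupies the imidazole carbon bonded to N17. The ring attached at C23 carries a fluorine atom in the para position, and the purine keeps its own imidazole ring with a nitrogen-hydrogen group.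

In each the step is a rotation around the bond between two aromatic rings, through the flat form. How do the barriers rank across the three molecules? The neural network potential OrbMol v2 provided both geometries and energies.

Of the four atoms beside the axis of case A, N6 is bare, N2 bears a methylene carbon, S7 is bare and C4 belongs to a fused ring. Going through the plane brings N2 of case A past S7 and N6 past C4. At the saddle point the twist of one ring against the other of case A comes to 1°; it is about 55° before the turn and about 45° after the turn. Where N2 of case A passes S7, H1···S7 closes to 2.58 Å at the saddle.

Of the four atoms beside the axis of case B, C9 belongs to a fused ring, C10 bears a hydrogen, N14 bears a methylene carbon and N15 is bare. At the transition state N14 of case B faces C10 and N15 faces C9. The twist about C8-C13 of case B is about 55° before the turn, 0° at the transition state and about 85° after the turn. Where N14 of case B passes C10, H11···H10 closes to 1.98 Å in the transition state.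

Of the four atoms beside the axis of case C, C21 belongs to a fused ring, N19 is bare, N17 bears a methylene carbon and C22 bears an aryl ring. In the flat form of case C N17 lines up with N19, and C22 with C21. The twist of one ring against the other of case C reads 4° in the transition structure, against about 45° before the turn and about 45° after the turn. On the edge where N17 of case C faces N19, the closest contact at the transition state is H16···N19 at 2.16 Å. C22-C23 of case C turns as well on the way.

The potential imitates ωB97M-V with def2-TZVPD. Each energy profile runs from a starting form through a saddle point to a final form, read along the single bond that joins the rings. The scale is gas-phase electronic energy, from the starting form. The calculation finds a barrier of 2.1 kcal/mol for case A. A single starting conformer stands behind each barrier. The same count yields a saddle point 7.6 kcal/mol above the start for case C and a saddle point 12.8 kcal/mol above the start for case B. The end of case A lies at 0.9 kcal/mol against the start, which counts as level. The barriers rise in the order case A, case C, case B. Counted from the start, the final form of case B is 2.1 kcal/mol higher. These are different molecules, so a gap in barrier need not come from the axis alone. The end of case C lies 1.4 kcal/mol above the start. A single way over the top was computed for each molecule, and more may exist.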